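The forecaster's first thought on seeing `COC(=O)[c:10]1[n:4][n:9][cH:3][n:11][n:5]1.C1CC1[C:1]#[CH:2]>>COC(=O)[C@@:10]12[N:4]=[N:9][C@@H:3]([N:11]=[N:5]1)[CH:2]=[C:1]2C1CC1` went to the six-membered ring with its four nitrogen atoms. As drawn, from left to right, this step is a Diels-Alder reaction of an azine with an alkyne. Partner A is `COC(=O)[c:10]1[n:4][n:9][cH:3][n:11][n:5]1`, which bears C3, N4, N5, N9, C10 and N11, and partner B is `[CH:2]#[C:1]C1CC1`, which bears C1 and C2. The ester group stands on C10 and a hydrogen on C3, while the cyclopropyl group stands on C1 and a hydrogen on C2. C10-C1 and C3-C2 are the two bonds that form, and they bridge the ring at its two carbon atoms. The product is drawn with N4-N9, N5-N11 and C1-C2 each as a double bond.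

The forecaster reasoned that the four nitrogen atoms should make the ring strongly short of electrons, and it reasoned that the ester group on C10 should lower the ring's empty orbital further. The forecaster expected electrons to flow from the alkyne toward the ring, and it thought that the cyclopropyl group on C1 should raise the filled orbital of the alkyne and help that flow. The forecaster argued that the linear triple bond would have to bend on the way to the transition state, and it judged the two partners to be a well-matched pair. From this the forecaster inferred a value for the barrier above the complex of the two partners.

The two new bonds were expected to differ in length. The forecaster expected C3-C2 to be the shorter one because it would join the unsubstituted ring carbon to the terminal alkyne carbon. It reasoned too that the terminal carbon should carry the larger share of the alkyne's filled orbital. The forecaster expected C10-C1 to lag because it would join two substituted carbons. The forecaster thought that the ring would lose its stabilization as the two carbon-carbon bonds formed, and it concluded from this and from its bond distances that the transition state would be central.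

On the computed surface, the path has a single stage, and the saddle point on it has a single imaginary frequency of 458i cm-1. The optimised structure of that saddle point has C3-C2 measuring 2.01 Å at the transition state. The forecast of 2.18 Å for C3-C2 is 0.17 Å longer than the calculated value. Across the ring, the same structure has C10-C1 measuring 2.48 Å. The forecast of 2.38 Å for C10-C1 is 0.10 Å shorter than the calculated value and counts as a hit. The product has C3-C2 measuring 1.49 Å at the product end of the path and C10-C1 measuring 1.51 Å. The motion across the saddle point divides between the two bonds: of the stretching of the two forming bonds in the imaginary mode, C3-C2 makes up 78%.

By bond order is meant the Wiberg bond order in the IAO basis, by charge the IAO charge, at B3LYP-D3(BJ)/def2-SVP. The two forming bonds show a bond order of 0.41 for C3-C2 at the transition state and a bond order of 0.19 for C10-C1. Within the ring, the same geometry has a bond order of 1.58 for N5-N11 and a bond order of 1.59 for N4-N9, and the alkyne has a bond order of 2.43 for C1-C2. C3-C2 stands at 39% of its change in bond order, and C10-C1 stands at 19% of its change in bond order. On average the two forming bonds stand at 29% of their change in bond order. The blind forecast that the transition state would be central does not hold: the transition state is early.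

Next come the frontier orbitals of the partners. The gap from the HOMO of partner A to the LUMO of partner B at B3LYP-D3(BJ)/def2-SVP, 7.7 eV, is larger than the gap from the HOMO of partner B to the LUMO of partner A at B3LYP-D3(BJ)/def2-SVP, 3.5 eV. At the saddle point, partner B has given up 0.18 e of charge at the transition state, and partner A has taken up 0.18 e of charge at the transition state.

The energies remain. Energies are given in electronic energy at ωB97M-V/def2-TZVP//B3LYP-D3(BJ)/def2-SVP in the gas phase and a barrier is counted from the complex of the two partners, unless something else is named. The two ends of the path are separated by a reaction energy of -36.4 kcal/mol between the minima at the two ends of the path, in electronic energy at ωB97M-V/def2-TZVP//B3LYP-D3(BJ)/def2-SVP in the gas phase. The cost of reshaping each molecule comes next: the electronic distortion energy of partner B at B3LYP-D3(BJ)/def2-SVP in the gas phase, 10.4 kcal/mol, is smaller than that of partner A, 18.0 kcal/mol. The 18.0 kcal/mol of electronic energy to distort partner A, the 10.4 kcal/mol of electronic energy to distort partner B and the electronic interaction energy of -21.0 kcal/mol between them add up to the barrier of 7.4 kcal/mol in electronic energy above the separated molecules at B3LYP-D3(BJ)/def2-SVP in the gas phase. From the complex, the calculation arrives at a barrier that comes to 19.7 kcal/mol above the complex of the two partners, in electronic energy at ωB97M-V/def2-TZVP//B3LYP-D3(BJ)/def2-SVP in the gas phase. The blind forecast of 20.0 kcal/mol for the barrier in electronic energy above the complex of the two partners at ωB97M-V/def2-TZVP//B3LYP-D3(BJ)/def2-SVP in the gas phase lies 0.3 kcal/mol over the calculated value and counts as a hit.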